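Can a hydrogen atom cross directly from a ring carbon to the nitrogen beside it, and what does that crossing cost? The case considered is `ON=C1CNC1`, a four-membered ring that holds one amine nitrogen, two methylene carbons and a carbon bearing the oxime group. Written with labels, the step is `ON=C1C[NH:4][CH2:7]1>>ON=C1C[NH2+:4][CH-:7]1`. C7 is one of the methylene carbons; it is bonded to N4 on one side and to the oxime-bearing carbon on the other. Two bonds change: C7-H7 breaks and N4-H7 forms. The product `ON=C1[CH-:7][NH2+:4]C1` is drawn with a formal negative charge on C7 and a formal positive charge on N4, on adjacent atoms. H7, C7 and N4 are the only reacting atoms, so the transition state closes a ring of three atoms.

Several matters are open at this point. Where does H7 stand between its two partners at the saddle point? Does the transfer pass through any intermediate? How does charge shift among the three atoms on the way?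

All results below refer to B3LYP-D3(BJ)/def2-SVP in the gas phase. On the second question, the calculation gives a plain answer: the path runs in one stage. The geometry addresses the other matter. The breaking bond starts as C7-H7 measuring 1.10 Å at the reactant end of the path, and the saddle point shows N4-H7 at 1.15 Å and C7-H7 at 1.39 Å at the transition state. For reference, the new bond ends as N4-H7 measuring 1.03 Å at the product end of the path. Distances alone do not settle the bonding, and the bond orders are the relevant quantity here: the Wiberg bond order (IAO basis) of C7-H7 at the transition state, 0.34, is smaller than that of N4-H7, 0.52. Expressed as progress, N4-H7 has come 58% of the way from its reactant to its product Wiberg bond order at the transition state, and C7-H7 has come 65% of the way from its reactant to its product Wiberg bond order. As to what moves along the reaction coordinate, the structure has a single imaginary frequency of 1554i cm-1, and C7-H7 makes up 66% of the motion in the imaginary mode.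

The charge question can be followed atom by atom. The carbon begins with an IAO charge of -0.16 e on C7 at the reactant end of the path and the migrating hydrogen with an IAO charge of 0.14 e on H7. The saddle point carries an IAO charge of -0.35 e on C7 at the transition state and an IAO charge of 0.31 e on H7. The nitrogen goes from an IAO charge of -0.42 e on N4 at the reactant end of the path to an IAO charge of -0.38 e on N4 at the transition state.

What remains is the position of this structure on the path and its energetic price. At this level of theory, the transition state is late. The step ends at a reaction energy of 41.7 kcal/mol in electronic energy between the minima at the two ends of the path. The crossing itself is given a barrier of 68.9 kcal/mol in electronic energy.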